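Start with what you can read off the drawings. Take `[CH2:6]=[N+:7](C)[N-:2]C(C)=O`: the acetyl group sits on N2, while N7 carries a methyl group and the methylene end C6. Now take the two alkynes, `[CH:8]#[C:3]C` and `[CH:8]#[C:3]COC`. In each, C8 is the terminal carbon and C3 carries the substituent. Which bonds must change? C6-C8 forms, and N2-C3 forms. C6-N7 drops to a single bond, and C8-C3 drops to a double bond. The drawn product `CC(=O)N1C(C)=CCN1C` has a five-membered ring.

So where is the one change? It sits on C3, an atom that gains a bond: a methyl group in one member, a methoxymethyl group in the other. Both groups are attached through a carbon, and the oxygen of the methoxymethyl group stands on that carbon.

What would you expect from these structures alone? The forecaster reasoned that the acetyl group would pull electron density out of its molecule. It expected a methyl group on C3 to act as a mild donor and give such a partner no help. The forecaster argued that the oxygen would pull inductively and make its alkyne a somewhat better partner. It judged this effect small but real because the oxygen would not be attached to the reacting carbon. The forecaster concluded that the methoxymethyl member would have the lower barrier and that the gap would be small.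

Energies are given in electronic energy at ωB97M-V/def2-TZVP//B3LYP-D3(BJ)/def2-SVP in the gas phase, unless something else is named, and a barrier is counted from the separated molecules. On the order of the two members, the blind forecast that the methoxymethyl member would have the lower barrier holds: the barrier in electronic energy above the separated molecules at ωB97M-V/def2-TZVP//B3LYP-D3(BJ)/def2-SVP in the gas phase for the methoxymethyl member, 11.8 kcal/mol, is lower than that for the methyl member, 14.0 kcal/mol. The blind forecast of 1.2 kcal/mol for the gap by which the methoxymethyl member would lie below the other, both barriers taken in electronic energy above the separated molecules at ωB97M-V/def2-TZVP//B3LYP-D3(BJ)/def2-SVP in the gas phase, came out 1.0 kcal/mol too small, which counts as a hit. From one member to the other, the barrier in electronic energy above the separated molecules at ωB97M-V/def2-TZVP//B3LYP-D3(BJ)/def2-SVP in the gas phase of the methoxymethyl member lies 2.2 kcal/mol below that of the methyl member.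

Now go to the two transition states. The charges are IAO charges and the bond orders are of Wiberg's kind, in the IAO basis, at B3LYP-D3(BJ)/def2-SVP. You begin at C3, with N2-C3, and then turn to C6-C8. How far has each bond come, and what do the reacting atoms carry? The two members are about the same in the share of its change in bond order that C6-C8 has made, the share of its change in bond order that N2-C3 has made, the charge on C6, the charge on N2 and the charge on C8, all at the transition state. And the atom that bears the group? The charge on C3 at the transition state of the methyl member, 0.03 e, is more positive than that at the transition state of the methoxymethyl member, 0.00 e. Where on the path do these saddle points sit? The transition state is early in both members.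

Where does the step end? The reaction energy in electronic energy between the separate, relaxed molecules of the two sides at ωB97M-V/def2-TZVP//B3LYP-D3(BJ)/def2-SVP in the gas phase for the methyl member, -62.7 kcal/mol, is higher than that for the methoxymethyl member, -65.1 kcal/mol. And what do the barriers look like at the level used for the geometries? The barrier in electronic energy above the separated molecules at B3LYP-D3(BJ)/def2-SVP in the gas phase for the methoxymethyl member, 6.6 kcal/mol, is lower than that for the methyl member, 8.8 kcal/mol.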